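`O=[C:3]=[CH:1]Cl.COC(OC)[CH:7]=[O:4]>>COC(OC)[C@H:7]1[C@H:1](Cl)[C:3](=O)[O:4]1`

`O=[C:3]=[CH:1]F.COC(OC)[CH:7]=[O:4]>>COC(OC)[C@@H:7]1[C@@H:1](F)[C:3](=O)[O:4]1`

Each of the two reactions drawn here, read from left to right, is a [2+2] cycloaddition of a ketene with a carbonyl compound to a beta-lactone.

Common to the chloro member and the fluoro member are the aldehyde partner and the way it joins the ketene. The carbonyl group of the aldehyde is C7 and O4, and C7 also bears a hydrogen and a carbon that carries two methoxy groups and one hydrogen. That carbon and its methoxy groups take no part in the bond changes as drawn. The ketene is a cumulated chain of a terminal oxygen, C3 and C1, and C1 bears one hydrogen and a halogen. In each member two new bonds form: C1-C7 joins the terminal ketene carbon to the aldehyde carbon, and C3-O4 joins the central ketene carbon to the aldehyde oxygen. C1-C3 drops to a single bond, and C7-O4 drops to a single bond. The one group that is changed is the halogen: chlorine in the chloro member, fluorine in the fluoro member. It sits directly on C1, an atom that gains a bond. Each product is a four-membered ring of C1, C3, O4 and C7. In that ring C3 keeps its carbonyl oxygen, C1 keeps its hydrogen and halogen, and C7 carries the dimethoxymethyl group and a hydrogen.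

The two barriers have the same kind of zero: the separated molecules; the level and the medium stay the same throughout: B3LYP-D3(BJ)/def2-SVP, in the gas phase; one set of geometries, from B3LYP-D3(BJ)/def2-SVP, serves both kinds of energy, and the harmonic frequencies come from there too; at 1.0 kcal/mol or less a gap counts as too close to call; to get the zero-point-corrected energy, the harmonic vibrations' zero-point energy is added to the electronic energy.

The barriers in electronic energy are 10.0 kcal/mol for the chloro member and 7.2 kcal/mol for the fluoro member; between the two lies a gap of 2.8 kcal/mol, the fluoro member being the lower.

In the zero-point-corrected energy the barrier is 11.7 kcal/mol for the chloro member and 9.1 kcal/mol for the fluoro member; the gap is 2.6 kcal/mol, and the lower barrier is the fluoro member's.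

From electronic energy to the zero-point-corrected energy the chloro member's barrier moves by +1.7 kcal/mol and the fluoro member's by +1.9 kcal/mol; the fluoro member's barrier less the chloro member's makes a gap of -2.8 kcal/mol before the change and of -2.6 kcal/mol after, a move of 0.2 kcal/mol.

Over 461 counted pairs, made of 357 reactions of this class, a barrier's move has a median size of 1.6 kcal/mol, a gap's move one of 0.1 kcal/mol, and eight of ten gaps move by no more than 0.3 kcal/mol; of the 338 pairs whose gap is called in electronic energy, the order in the zero-point-corrected energy is the same in 333, the reverse in none and too close to call in 5; this pair is among those counted.

With a further pair of the class in view, the gap in the zero-point-corrected energy is usually found within 0.3 kcal/mol of the gap in electronic energy; a barrier by itself moves by 1.6 kcal/mol in the median, at least twice as far as a gap (0.1 kcal/mol); these numbers are on the change of the kind of energy alone, not on how true the harmonic treatment is.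

Worked on this pair: a move of 0.2 kcal/mol, within the allowance of 0.3 kcal/mol; the order of the two holds, with the fluoro member the lower in electronic energy as in the zero-point-corrected energy.

How often such an estimate holds was counted on some computed cases of the class; for further cases it may hold less often.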